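`C[CH:6](C)[C:8](=O)[C:9](C)(C)[CH:2]=O`

The bonds that have to be made and broken lie among the atoms C2, C6, C8 and C9 of the reaction `C[CH:6](C)[C:8](=O)[C:9](C)(C)[CH:2]=O>>C[C:9](C)=[C:8]=O.C[CH:6](C)[CH:2]=O`. What changes in this step is this: a carbon-carbon bond forms, two carbon-carbon bonds break and a carbon-carbon single bond becomes a double bond; the class of this step holds steps that start from one molecule, taken from two public data sets and computed anew, that share one pattern of such changes with it. For the class it counts which bonds change and which of them share an atom, nothing else in the molecule; no member has more than 10 non-hydrogen atoms.

The reactant is one open-chain molecule with a ketone group and an aldehyde group. Its reacting atoms are linked in the sequence C6, C8, C9, C2. C6 is the methine carbon of an isopropyl group: it bears two methyl groups and one hydrogen, and its fourth bond goes to C8. C8 is the ketone carbon, with a double bond to its oxygen and single bonds to C6 and C9. C9 is a quaternary carbon bearing two methyl groups and bonded to C8 and C2. C2 is the aldehyde carbon, with one hydrogen and a doubly bonded oxygen. The C6-C2 bond forms between the two ends of this chain, atoms that share no bond in the reactant. The C9-C2 bond breaks, and the C6-C8 bond breaks. C9-C8 rises to a double bond. At the saddle point the reacting atoms C6, C8, C9 and C2 make up a ring of four atoms. Two molecules result from the one. The new C6-C2 bond gives isobutyraldehyde, in which C2 now bears the isopropyl carbon C6 in place of C9. The new C9-C8 double bond gives dimethylketene, in which C8 stands between two double bonds, one to C9 and one to oxygen.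

B3LYP-D3(BJ)/def2-SVP for energies, geometries and harmonic frequencies alike, an ideal gas at 298.15 K and 1 atm; in this class one molecule passes through the saddle point, and barriers count from the minimum at the reactant end of the path. A free energy of activation holds more than the electronic barrier: the changes in zero-point energy and thermal enthalpy, and the entropy change times minus the temperature. A correction of -2.1 kcal/mol leads from this step's barrier of 83.5 kcal/mol in electronic energy to 81.4 kcal/mol in free energy. 406 steps counted for the class: a median correction of -2.1 kcal/mol, four in five between -3.5 kcal/mol and -1.0 kcal/mol; this step's correction lies inside that range. To estimate a further step of this class, take 2.1 kcal/mol off its electronic barrier and expect to be within 1.4 kcal/mol, as for at least four in five counted steps. 83.5 kcal/mol less 2.1 kcal/mol leaves 81.4 kcal/mol; computed: 81.4 kcal/mol; the gap, 0.0 kcal/mol, lies inside the margin.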